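What the forecaster could see was the drawing: `C[N+:2](=[CH2:4])[N-:8]C(=O)C(F)(F)F.FC(F)(F)[C:7]#[CH:1]>>C[N:2]1[CH2:4][CH:1]=[C:7](C(F)(F)F)[N:8]1C(=O)C(F)(F)F`. It could also see which bonds change, the level and the medium. It saw no number from the calculation.

As drawn, from left to right, this step is a 1,3-dipolar cycloaddition of an azomethine imine to an alkyne.

Partner A is `[CH2:4]=[N+:2](C)[N-:8]C(=O)C(F)(F)F`, which bears N2, C4 and N8, and partner B is `[CH:1]#[C:7]C(F)(F)F`, which bears C1 and C7. On the left, N2 carries a methyl group and a formal plus charge, and it stands between the methylene carbon C4 and N8. N8 carries the formal minus charge and the trifluoroacetyl group. In the alkyne, C7 carries the trifluoromethyl group and C1 carries a hydrogen. C4-C1 and N8-C7 are the new bonds. The product is a five-membered ring with one double bond left in it.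

The forecaster started from the two fluorinated groups. It reasoned that the trifluoroacetyl group would pull density out of the dipole and make it less nucleophilic. The forecaster reasoned that the trifluoromethyl group would leave the alkyne electron poor as well. With both partners electron deficient, the orbital interaction should be weak and the barrier should be on the high side. The forecaster expected the cost of bringing two molecules together to add to that.

For the lengths, the forecaster mistook C4 for the more nucleophilic end of the dipole, which in an azomethine imine is the terminal nitrogen N8, and reasoned that C1 would be the open alkyne carbon. C4-C1 should therefore be the shorter contact. N8-C7 should stay longer because the acyl group should deactivate N8 and the trifluoromethyl group should shield C7. The forecaster pictured long forming bonds beside a well developed carbon-carbon contact. It concluded that the transition state would be central, roughly midway along the coordinate.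

Now the structures from the calculation, starting at the carbon end of the new ring. The optimised geometry has C4-C1 measuring 2.16 Å at the transition state. The forecast of 2.15 Å for C4-C1 turned out 0.01 Å too short, which counts as a hit.

The nitrogen end comes next, and there the geometry shows N8-C7 measuring 2.40 Å. The forecast of 2.45 Å for N8-C7 turned out 0.05 Å too long, which counts as a hit.

For a yardstick, the finished ring has C4-C1 measuring 1.51 Å at the product end of the path and N8-C7 measuring 1.43 Å.

Lengths alone leave open how much bonding is there. Charges are IAO charges and bond orders are Wiberg bond orders in the IAO basis, at B3LYP-D3(BJ)/def2-SVP. The new contacts carry a bond order of 0.33 for C4-C1 at the transition state and a bond order of 0.21 for N8-C7. The old bonds of the two partners stand at a bond order of 1.44 for C4-N2 and a bond order of 2.53 for C1-C7. C4-C1 has covered 32% of the way to its product bond order, and N8-C7 has covered 20% of the way to its product bond order. On average the two forming bonds stand at 26% of their change in bond order. The blind forecast that the transition state would be central does not hold: the saddle point is early. Seen from end to end, the path has a single stage.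

Charge is the next thing a chemist would look at. Partner A has given up 0.06 e of charge at the transition state, and partner B has taken up 0.06 e of charge at the transition state. On the dipole side, the path starts from N8 with a charge of -0.37 e at the reactant end of the path and reaches N8 with a charge of -0.31 e at the transition state. On the alkyne side, the same comparison sets C1 with a charge of -0.15 e at the reactant end of the path beside C1 with a charge of -0.20 e at the transition state.

That leaves the energies, the part that decides how a reaction gets planned. The setting, unless another is named: free energy (low modes after Grimme, 1 M), M06-2X/def2-TZVP//B3LYP-D3(BJ)/def2-SVP, the gas phase, with a barrier measured from the separated molecules. The first question is what it costs to bend both molecules into this geometry and what their contact pays back. The 13.0 kcal/mol of electronic energy to distort partner A, the 10.5 kcal/mol of electronic energy to distort partner B and the electronic interaction energy of -15.6 kcal/mol between them add up to the barrier of 7.9 kcal/mol in electronic energy above the separated molecules at B3LYP-D3(BJ)/def2-SVP in the gas phase.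

A chemist will ask about the solvent too. The barrier, counted from the separated molecules, rises by 1.4 kcal/mol on the way from the gas phase into a conductor-like polarizable continuum model of acetonitrile, at B3LYP-D3(BJ)/def2-SVP, in electronic energy. The barrier, counted from the separated molecules, moves by 0.9 kcal/mol on the way from the gas phase into a conductor-like polarizable continuum model of toluene, at B3LYP-D3(BJ)/def2-SVP, in electronic energy: the two values count as about the same.

Across the whole step, the calculation arrives at a reaction energy that comes to -40.9 kcal/mol between the separate, relaxed molecules of the two sides, in free energy (low modes after Grimme, 1 M) at M06-2X/def2-TZVP//B3LYP-D3(BJ)/def2-SVP in the gas phase.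

Last comes the climb in free energy. In the calculation, keeping the structures of the saddle point and of the minima on both sides as B3LYP-D3(BJ)/def2-SVP gave them, the barrier in free energy (low modes after Grimme, 1 M) above the separated molecules in the gas phase is 20.3 kcal/mol at B3LYP-D3(BJ)/def2-SVP, 18.8 kcal/mol at B3LYP-D3(BJ)/6-31G(d), 25.6 kcal/mol at B3LYP-D3(BJ)/def2-TZVP, 26.6 kcal/mol at ωB97M-V/def2-TZVP and 27.6 kcal/mol at M06-2X/def2-TZVP. The blind forecast of 24.0 kcal/mol for the barrier in free energy (low modes after Grimme, 1 M) above the separated molecules at M06-2X/def2-TZVP//B3LYP-D3(BJ)/def2-SVP in the gas phase turned out 3.6 kcal/mol too low.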